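`[N-:2]=[N+:7]=[O:8].CC(C)O[CH:9]=[CH2:1]`

Let us start with the ring on the board: O8, N7, N2, C9 and C1, five atoms in a closed loop, and the two new bonds of this step lie on that loop. Three of these atoms belong to one reactant, a chain with N7 in the middle, O8 at one end and N2 at the other. The remaining two belong to the other reactant, the carbon-carbon double bond of a vinyl ether, where C9 carries the isopropoxy oxygen and C1 is the methylene end.

The reaction as drawn is `[N-:2]=[N+:7]=[O:8].CC(C)O[CH:9]=[CH2:1]>>CC(C)O[C@@H:9]1[N:2]=[N:7][O:8][CH2:1]1`.

As drawn, from left to right, this step is a 1,3-dipolar cycloaddition of nitrous oxide to an alkene.

Reading the drawing from left to right, we see N2 with the formal negative charge, N7 with the formal positive charge, and the oxygen O8 double-bonded to N7. On the right both charges are gone and the five-membered ring is closed. Two bonds form, O8-C1 and N2-C9. C1-C9 drops to a single bond, and O8-N7 drops to a single bond. N2-N7 is drawn double on both sides. The isopropoxy group stays on C9, which is a stereocentre in the drawing of the ring. The carbons of the isopropyl group carry no labels, and the drawing changes no bond to them.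

We have three things to ask of the calculation, and we take them as we walk from the reactant end. Everything on the walk needs a common footing, and here it is: here the level is B3LYP-D3(BJ)/def2-SVP in the gas phase, energies are told in electronic energy and a barrier is measured from the complex of the two partners, save where something else is named. For the bonds, bond orders are Wiberg bond orders in the IAO basis and charges are IAO charges. As we set out, the path has a single stage.

Where does the transition state lie? 47% of the stretch of the path in which the bonds change lies before the transition state.

How high does it stand? The calculation gives a barrier of 30.3 kcal/mol above the complex of the two partners, in electronic energy at B3LYP-D3(BJ)/def2-SVP in the gas phase. Beside it we set a barrier of 34.1 kcal/mol above the complex of the two partners, in electronic energy at ωB97M-V/def2-TZVP//B3LYP-D3(BJ)/def2-SVP in the gas phase.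

How far have the bond changes come at the transition state? Judged by how far the bond changes have come at the transition state, 42% on average (under 40% early, over 60% late), the transition state is central; the per cent of the stretch says where it lies on the way, which is another measure.

Now we look along the loop at O8-C1 and N2-C9, the two contacts that the ring needs. 51% into the stretch of the path in which the bonds change, the electronic energy at B3LYP-D3(BJ)/def2-SVP in the gas phase stands at 30.1 kcal/mol above the complex of the two partners; O8-C1 is 1.97 Å long (bond order 0.44), N2-C9 is 2.01 Å long (0.46).

We walk on and stay with O8-C1 and N2-C9, the two bonds that close the ring. 97% into that stretch the energy stands at 3.2 kcal/mol; O8-C1 is 1.51 Å long (bond order 0.89), N2-C9 is 1.61 Å long (0.86).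

The path goes on beyond the point at 97% of that stretch: the energy there is still 4.3 kcal/mol above the minimum at the product end of the path. The step comes out with a -1.1 kcal/mol reaction energy between the minima at the two ends of the path, in electronic energy at B3LYP-D3(BJ)/def2-SVP in the gas phase.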